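`C[C:5](Cl)=[C:4]=O.[CH2:3]=[O:8]>>C[C@@:5]1(Cl)[C:4](=O)[O:8][CH2:3]1`

`CC[C:5](C)=[C:4]=O.[CH2:3]=[O:8]>>CC[C@:5]1(C)[C:4](=O)[O:8][CH2:3]1`

The two reactions drawn here belong to one class: read from left to right, each is a [2+2] cycloaddition of a ketene with a carbonyl compound to a beta-lactone.

In both reactions the partner is formaldehyde, its carbon C3 doubly bonded to its oxygen O8, and the ketene carries a methyl group on C5, which is doubly bonded to the carbonyl carbon C4. In each reaction two bonds form: C5-C3 and C4-O8. C5-C4 drops to a single bond, and C3-O8 drops to a single bond. The one group that is changed sits on C5: the chloro member has a chlorine atom there, and the ethyl member has an ethyl group. C5 is an atom that gains a bond, and the changed group is attached directly to it. Each product is a beta-lactone with a four-membered ring. That ring runs from C5 through C4 and O8 to C3 and back to C5, with the carbonyl oxygen on C4 and both the methyl group and the changed group on C5.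

No structure is optimised anew in the solvent model: the geometries are the gas-phase ones; the two barriers have the same kind of zero: the separated molecules; two barriers that lie 1.0 kcal/mol or less apart count as too close to call; electronic energy and the level B3LYP-D3(BJ)/def2-SVP apply to every barrier here.

In the gas phase one finds a barrier of 16.7 kcal/mol for the chloro member and of 21.0 kcal/mol for the ethyl member; the chloro member's is the lower by 4.3 kcal/mol.

The chloro member's barrier stands at 17.3 kcal/mol and the ethyl member's at 21.1 kcal/mol in a conductor-like polarizable continuum model of toluene; the gap is 3.8 kcal/mol, and the lower barrier is the chloro member's.

The change from the gas phase to the conductor-like model of toluene moves the chloro member's barrier by +0.6 kcal/mol and the ethyl member's by +0.1 kcal/mol; with its sign, as the ethyl member's barrier less the chloro member's, the gap reads +4.3 kcal/mol and then +3.8 kcal/mol: a move of 0.5 kcal/mol.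

Over 458 counted pairs, made of 356 reactions of this class, a single barrier moves by a median of 0.5 kcal/mol, the gap of a pair by a median of 0.3 kcal/mol, signs left aside; eight of ten gaps stay within 0.7 kcal/mol; 335 of the pairs have a gap that is called in the gas phase: in the conductor-like model of toluene the order is kept in 318 of these, turned round in none and too close to call in 17; the count takes in this pair too.

With a further pair of the class in view, the gap in the conductor-like model of toluene is usually found within 0.7 kcal/mol of the gap in the gas phase; the barriers themselves move somewhat further: 0.5 kcal/mol in the median against 0.3 kcal/mol, less than twice as far; these numbers are on the change of medium alone, not on how true the continuum model is.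

Here the gap moves by 0.5 kcal/mol, which is within the allowance of 0.7 kcal/mol; and the order stands: the lower barrier is the chloro member's in the gas phase and in the conductor-like model of toluene.

How often such an estimate holds was counted on some computed cases of the class; for further cases it may hold less often.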